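Look first at what is drawn. The cyclopropyl member starts from the nitrone `[CH2:8]=[N+:3]([O-:9])C1CC1`, the phenyl member from `[CH2:8]=[N+:3]([O-:9])c1ccccc1`, and both meet the same aryl alkyne, `[CH:6]#[C:4]c1cc(F)cc(F)c1`. The one change is the group on N3. N3 stands between C8 and O9. It gains no new bond, but it sits right next to both atoms that do. On the alkyne, C4 carries the difluorophenyl ring and C6 carries a hydrogen. Written out, the two reactions are `C1CC1[N+:3](=[CH2:8])[O-:9].Fc1cc(F)cc([C:4]#[CH:6])c1>>Fc1cc(F)cc([C:4]2=[CH:6][CH2:8][N:3](C3CC3)[O:9]2)c1` and `c1ccc([N+:3](=[CH2:8])[O-:9])cc1.Fc1cc(F)cc([C:4]#[CH:6])c1>>Fc1cc(F)cc([C:4]2=[CH:6][CH2:8][N:3](c3ccccc3)[O:9]2)c1`. C8-C6 forms, O9-C4 forms, and a ring of five atoms closes.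

From the structures alone, the forecaster reasoned that the difluorophenyl group would pull electrons from the alkyne. It expected the encounter to depend on how available the filled orbital of the nitrone was. The forecaster reasoned that a phenyl group would conjugate with the nitrone and stabilize the separated molecule. Much of that help should be given up on the way to the transition state. The phenyl group should also pull electron density from the dipole and lower the filled orbital. The forecaster argued that a cyclopropyl group could not spread the charge of the dipole and would leave that orbital higher. Both effects should point the same way, and the cyclopropyl nitrone should reach the transition state more easily. The forecaster judged that the gap would stay within bounds, with the phenyl group one bond removed from the forming bonds.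

For the energies, unless something else is named, barriers are counted from the separated molecules and given in electronic energy, in the gas phase, at ωB97M-V/def2-TZVP//B3LYP-D3(BJ)/def2-SVP. On the direction of the change, the blind forecast that the cyclopropyl member would have the lower barrier does not hold: the barrier in electronic energy above the separated molecules at ωB97M-V/def2-TZVP//B3LYP-D3(BJ)/def2-SVP in the gas phase for the cyclopropyl member, 12.3 kcal/mol, is higher than that for the phenyl member, 8.6 kcal/mol. The blind forecast of 2.5 kcal/mol for the gap by which the cyclopropyl member would lie below the other, both barriers taken in electronic energy above the separated molecules at ωB97M-V/def2-TZVP//B3LYP-D3(BJ)/def2-SVP in the gas phase, came out 6.2 kcal/mol too large. Between the two nitrones, the barrier in electronic energy above the separated molecules at ωB97M-V/def2-TZVP//B3LYP-D3(BJ)/def2-SVP in the gas phase of the cyclopropyl member lies 3.7 kcal/mol above that of the phenyl member.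

Now the transition states. The group on N3 stands next to C8, so the bond to look at next is C8-C6. By bond order is meant the Wiberg bond order in the IAO basis, by charge the IAO charge, at B3LYP-D3(BJ)/def2-SVP. C8-C6 has covered 40% of the way to its product bond order at the transition state of the cyclopropyl member, and C8-C6 has covered 35% of the way to its product bond order at the transition state of the phenyl member. For O9-C4 and the atoms at the ends of both new bonds, the two members are about the same in the share of its change in bond order that O9-C4 has made, the charge on C8, the charge on O9, the charge on C6 and the charge on C4, all at the transition state. Within each member, at the transition state of the cyclopropyl member, C8-C6 is further along than O9-C4, and at the transition state of the phenyl member, C8-C6 is further along than O9-C4. The transition state is early in both members.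

The step ends at the products `Fc1cc(F)cc(C2=CCN(C3CC3)O2)c1` and `Fc1cc(F)cc(C2=CCN(c3ccccc3)O2)c1`, and the reaction energy in electronic energy between the separate, relaxed molecules of the two sides at ωB97M-V/def2-TZVP//B3LYP-D3(BJ)/def2-SVP in the gas phase for the cyclopropyl member, -52.9 kcal/mol, is higher than that for the phenyl member, -55.0 kcal/mol. Read at the level of the geometries, the barrier in electronic energy above the separated molecules at B3LYP-D3(BJ)/def2-SVP in the gas phase for the phenyl member, 2.9 kcal/mol, is lower than that for the cyclopropyl member, 6.3 kcal/mol.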